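Start at the propyl chain of `C[O:3][c:8]1ccc[c:5]([c:7]1-[c:2]1[c:1]2c(cc[cH:6]1)c(N)c(C(=O)NCCC)n[n:4]2)F`, compound P. The chain sits on an amide nitrogen, and the amide carbonyl is attached to a ring with two adjacent nitrogens, one of them N4. That ring also carries an amino group and is fused to a benzene ring at C1. The next atom round from C1 is C2, and C2-C7 leads to a second benzene ring. Now start at the tert-butyl group of `c1cc([cH:16][c:11]([c:9]1[O:12]C)-[c:10]1[c:14](ccc[cH:13]1)F)C1=Nc2c(nn(c2C(=O)NC1)CCCO)C(C)(C)C`, compound Q. It sits on a pyrazole whose ring nitrogen holds a hydroxypropyl chain. The pyrazole is fused to a ring containing an imine and a lactam, and the imine carbon holds a benzene ring. Going round that ring brings us to C11, and C11-C10 leads to a second benzene ring. Each shows a rotation about the bond that joins two aromatic rings, by way of the flat form. Both pairs of rings carry one fluorine and one methoxy group beside the moving bond. In compound P those two groups share a ring, and the other ring is fused; in compound Q they sit on opposite rings, and neither ring is fused. The source of both energies and geometries is the neural network potential OrbMol v2. Around C2-C7 of compound P, C6 bears a hydrogen, C1 belongs to a fused ring, C8 bears a methoxy group and C5 bears a fluorine. Going through the plane brings C1 of compound P past C8 and C6 past C5. Here N4 is the ring nitrogen bonded to C1, and O3 is the methoxy oxygen on C8. Where C1 of compound P passes C8, the nearest approach is N4···O3 at 2.52 Å. The twist about C2-C7 of compound P moves from about 65° through 12° in the transition structure to about 70°. A turn about C8-O3 of compound P comes with the motion. Next to the axis of compound Q, C16 bears a hydrogen, C9 bears a methoxy group, C13 bears a hydrogen and C14 bears a fluorine. At the saddle point C9 of compound Q faces C13 and C16 faces C14. Here O12 is the methoxy oxygen on C9, and H13 is the hydrogen on C13. At the saddle point, where C9 of compound Q meets C13, O12···H13 is down to 1.98 Å. The angle between the two ring planes of compound Q reads 0° in the transition structure, against about 55° in the form it leaves and about 55° in the form it reaches. The potential aims to copy ωB97M-V/def2-TZVPD. Keep both drawings beside you for the energies. Numbers mean gas-phase electronic energy, measured from the starting form. The two runs give a 28.2 kcal/mol barrier for compound P and a 7.6 kcal/mol barrier for compound Q. Each barrier comes from one starting conformer only. The end minus the start of compound P comes to 0.0 kcal/mol, and the two count as level. A single way over the top was computed in each molecule, and more may exist. The end minus the start of compound Q comes to 0.2 kcal/mol, and the two count as level. From compound Q to compound P the barrier goes up by 20.6 kcal/mol. Compound P carries its propyl amide and amino group, while compound Q carries its tert-butyl pyrazole, hydroxypropyl chain and lactam. The molecules differ in more than the groups beside the axis.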